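Both members are the same open chain, `[H]/[N:9]=[C:2](O)\[C:3](C)=[CH:8]\C` for the hydroxy member and `[H]/[N:9]=[C:2](N)\[C:3](C)=[CH:8]\C` for the amino member. N9 is doubly bonded to C2, C2 is singly bonded to C3, and C3 is doubly bonded to C8. C3 and C8 each bear a methyl group, and N9 bears a hydrogen. The group that varies stands on C2, hydroxy in one chain and amino in the other.

Which bonds must change? The two ends of the chain meet, and C8-N9 forms, which gives a ring of four atoms: `[H]/[N:9]=[C:2](O)\[C:3](C)=[CH:8]\C>>C[C@H:8]1[NH:9][C:2](O)=[C:3]1C`. C2-N9 drops to a single bond, C3-C8 drops to a single bond, and C2-C3 rises to a double bond. C2 itself is joined to the same three atoms on both sides of the arrow. The varied group sits on an atom of the ring, next to N9, one of the two atoms that gain the new bond.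

What would one expect of the exchange? The forecaster reasoned that a lone pair on C2 would feed electron density into the four closing atoms and would stabilise the transition state. It reasoned that the amino group would be the stronger donor of the two, and that the hydroxy group would pull density back through the single bonds. The forecaster thought that the amino chain would also be better stabilised at the start, and that this would offset part of the advantage. The amino member should then have the easier closure.

How high are the two climbs? On the convention: unless something else is named, an energy here is an electronic energy at ωB97M-V/def2-TZVP on geometries from B3LYP-D3(BJ)/def2-SVP in the gas phase, and a barrier is counted from the minimum at the reactant end of the path. On the two barriers, the blind forecast that the amino member would have the lower barrier does not hold: the barrier in electronic energy above the minimum at the reactant end of the path at ωB97M-V/def2-TZVP//B3LYP-D3(BJ)/def2-SVP in the gas phase for the amino member, 54.1 kcal/mol, and that for the hydroxy member, 53.9 kcal/mol, are about the same. From one member to the other, the barrier in electronic energy above the minimum at the reactant end of the path at ωB97M-V/def2-TZVP//B3LYP-D3(BJ)/def2-SVP in the gas phase of the hydroxy member and that of the amino member lie 0.2 kcal/mol apart, which counts as about the same.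

How far has the new bond come at the top? On terms: by bond order is meant the Wiberg bond order in the IAO basis, at B3LYP-D3(BJ)/def2-SVP. For the bond between the chain ends the calculation gives this comparison: the share of its change in bond order that C8-N9 has made at the transition state of the amino member, 61%, and that at the transition state of the hydroxy member, 60%, are about the same. On position along the path, the transition state of the hydroxy member is central, and the transition state of the amino member is late.

Where does each closure end? According to the calculation, the reaction energy in electronic energy between the minima at the two ends of the path at ωB97M-V/def2-TZVP//B3LYP-D3(BJ)/def2-SVP in the gas phase for the amino member, 20.4 kcal/mol, is higher than that for the hydroxy member, 18.1 kcal/mol.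

What do the geometries' own energies give? For one chain the calculation gives a 52.5 kcal/mol barrier in electronic energy above the minimum at the reactant end of the path at B3LYP-D3(BJ)/def2-SVP in the gas phase for the hydroxy member. For the other chain it gives a 53.1 kcal/mol barrier in electronic energy above the minimum at the reactant end of the path at B3LYP-D3(BJ)/def2-SVP in the gas phase for the amino member.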